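`COC(OC)[C:8](=O)[O:5]/[CH:9]=[CH:4]\[CH:3]=[N:6]\C`

Start at the acyl carbon. C8 carries a carbonyl oxygen and a dimethoxymethyl group, and in the starting material it is also bonded to O5, the ester oxygen. O5 sits on C9, C9 is double-bonded to C4, C4 is joined to C3, and C3 is double-bonded to N6. N6 carries a methyl group, and across the chain is the acyl carbon that has to reach it.

Drawn in full, the step is `COC(OC)[C:8](=O)[O:5]/[CH:9]=[CH:4]\[CH:3]=[N:6]\C>>COC(OC)[C:8](=O)[N:6](C)/[CH:3]=[CH:4]\[CH:9]=[O:5]`.

The step drawn here, read from left to right, is a 1,5-shift of an acyl group from oxygen to nitrogen.

Reading the two sides, N6-C8 forms and O5-C8 breaks. In the same step, C3-C4 rises to a double bond and C9-O5 rises to a double bond, while N6-C3 drops to a single bond and C4-C9 drops to a single bond. The product is an amide on N6 with a carbonyl group at the far end of the chain.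

As someone deciding whether to trust a quoted barrier, I have three questions. How high is the pass between these two structures? How far does that figure move from one kind of energy to the next? Where does the step end up relative to its start?

Energies are given in electronic energy at ωB97M-V/def2-TZVP//B3LYP-D3(BJ)/def2-SVP in the gas phase, unless something else is named, and a barrier is counted from the reactant at its lowest located minimum.

The step has an 11.1 kcal/mol barrier in electronic energy above the reactant at its lowest located minimum at ωB97M-V/def2-TZVP//B3LYP-D3(BJ)/def2-SVP in the gas phase.

Zero-point energy is next in line. With it, the step shows a 10.9 kcal/mol barrier in electronic energy with zero-point energy above the reactant at its lowest located minimum at ωB97M-V/def2-TZVP//B3LYP-D3(BJ)/def2-SVP in the gas phase. Put as a shift, going from electronic energy to electronic energy with zero-point energy at B3LYP-D3(BJ)/def2-SVP in the gas phase moves the barrier, counted from the reactant at its lowest located minimum, by 0.2 kcal/mol, which counts as about the same.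

The enthalpy of activation is the heat content of the saddle point minus that of the reactant, counting vibrational and thermal energy. The step has a 10.1 kcal/mol barrier in enthalpy above the reactant at its lowest located minimum at ωB97M-V/def2-TZVP//B3LYP-D3(BJ)/def2-SVP in the gas phase. As a shift, going from electronic energy to enthalpy at B3LYP-D3(BJ)/def2-SVP in the gas phase moves the barrier, counted from the reactant at its lowest located minimum, by 1.0 kcal/mol, which counts as about the same.

Free energy comes next, starting with the harmonic treatment. Here the step shows a 13.4 kcal/mol barrier in free energy (harmonic, 1 atm) above the reactant at its lowest located minimum at ωB97M-V/def2-TZVP//B3LYP-D3(BJ)/def2-SVP in the gas phase. Put as a shift, going from electronic energy to free energy (harmonic, 1 atm) at B3LYP-D3(BJ)/def2-SVP in the gas phase raises the barrier, counted from the reactant at its lowest located minimum, by 2.3 kcal/mol.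

What happens when the low modes get their own treatment? The step then has a 12.4 kcal/mol barrier in free energy (low modes after Grimme, 1 atm) above the reactant at its lowest located minimum at ωB97M-V/def2-TZVP//B3LYP-D3(BJ)/def2-SVP in the gas phase. As a shift, going from electronic energy to free energy (low modes after Grimme, 1 atm) at B3LYP-D3(BJ)/def2-SVP in the gas phase raises the barrier, counted from the reactant at its lowest located minimum, by 1.3 kcal/mol.

The standard state is the remaining choice. The harmonic figure becomes a 13.4 kcal/mol barrier in free energy (harmonic, 1 M) above the reactant at its lowest located minimum at ωB97M-V/def2-TZVP//B3LYP-D3(BJ)/def2-SVP in the gas phase. The figure with treated low modes becomes a 12.4 kcal/mol barrier in free energy (low modes after Grimme, 1 M) above the reactant at its lowest located minimum at ωB97M-V/def2-TZVP//B3LYP-D3(BJ)/def2-SVP in the gas phase.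

Where does the step lead? The step shows a -8.7 kcal/mol reaction energy in electronic energy between the minima at the two ends of the path at B3LYP-D3(BJ)/def2-SVP in the gas phase. It also shows a -6.1 kcal/mol reaction energy in electronic energy between the minima at the two ends of the path at ωB97M-V/def2-TZVP//B3LYP-D3(BJ)/def2-SVP in the gas phase.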